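Groups at the reacting atoms, read straight off `[F:5][C:9][F:4].CC(C)(C1CC1)[C:8]#[CH:1]>>CC(C)(C1CC1)[C:8]1=[CH:1][C@@:9]1([F:5])[F:4]`: C9 bears the two fluorines F5 and F4, C1 bears one hydrogen, and C8 bears a carbon that holds two methyl groups and a cyclopropyl ring. The step drawn here, read from left to right, is an addition of a singlet carbene to an alkyne (a cyclopropene forms).

Left side, two molecules. `[F:5][C:9][F:4]` is difluorocarbene, with C9 making two bonds in all. `[CH:1]#[C:8]C(C)(C)C1CC1` is a terminal alkyne: C1 and C8 are its two triply bonded carbons, with C1 at the open end of the chain. Right side, one molecule: `CC(C)([C:8]1=[CH:1][C:9]1([F:5])[F:4])C1CC1`, a cyclopropene that holds every atom of both reactants. Two bonds form, C9-C1 and C9-C8, and no bond is drawn as broken. C9 now has four neighbours: C1, C8, F5 and F4. C1-C8 is drawn triple on the left and double on the right, where it is the double bond of the ring. The new ring has three members. The product has two three-membered rings, this new one and the cyclopropyl ring, joined through the carbon with the two methyl groups.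

Each reaction energy is taken between the separate, relaxed molecules of the two sides; only the level of the energy changes: the geometries are those of B3LYP-D3(BJ)/def2-SVP; the comparison is of electronic energies in the gas phase. This step's reaction energy is -58.3 kcal/mol at B3LYP-D3(BJ)/def2-SVP and -50.8 kcal/mol at ωB97M-V/def2-TZVP: a shift of +7.5 kcal/mol. Within the class, over 239 counted steps, shifts run from +5.0 kcal/mol to +7.3 kcal/mol in eight cases of ten, with a median of +6.1 kcal/mol; among those counted, this step lies over that span. Given a further step of the class, its reaction energy at B3LYP-D3(BJ)/def2-SVP plus 6.1 kcal/mol stands for the one at ωB97M-V/def2-TZVP, usually to within 1.2 kcal/mol, that span's farthest reach from its median; that margin is on the change of level alone. For this step the rule yields -58.3 kcal/mol plus 6.1 kcal/mol, that is -52.2 kcal/mol; the calculation at ωB97M-V/def2-TZVP has -50.8 kcal/mol, 1.4 kcal/mol away, outside the margin.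

How often such an estimate holds was counted on some computed cases of the class; for further cases it may hold less often.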